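`O=[N+]([O-])c1cccc([C:4](CCn2ccnc2)=[O:5])c1.[RuH:3]1<-2<-3<-4<-5<-6(<-[NH:1](C)CC[O]1)<-[c]1(C)[cH]2[c]3([cH]6[c]4([cH]15)C)C`

Next to the metal Ru3 sit a hydrogen, H3, and the amine nitrogen N1, which carries a methyl group and the hydrogen H1; the partner is a ketone whose carbon C4 bears a nitrophenyl ring and a chain ending in imidazole, with O5 as its oxygen. `O=[N+]([O-])c1cccc([C:4](CCn2ccnc2)=[O:5])c1.[RuH:3]1<-2<-3<-4<-5<-6(<-[NH:1](C)CC[O]1)<-[c]1(C)[cH]2[c]3([cH]6[c]4([cH]15)C)C>>O=[N+]([O-])c1cccc([C@H:4](CCn2ccnc2)[OH:5])c1.[Ru:3]<-1<-2<-3<-4<-56(<-[c]7([cH]1[c]2(C)[cH]3[c]4([cH]75)C)C)[O]CC[N:1]6C`

Arrows in the drawing mark atoms through which ligands lend electrons to the metal, and neighbouring carbons with arrows are held side-on as one unit. In the starting complex Ru3 carries mesitylene and an amino alkoxide. The two drawn molecules lie together as one complex at the start and at the end. What happens here is the reduction of a carbonyl group by a ruthenium hydride and the amine bound beside it. As drawn, C4-H3 and O5-H1 form while Ru3-H3 and N1-H1 break. Behind the energies and geometries stands a neural network potential named OrbMol v2. The aromatic ring on C4 faces the ring ligand of Ru3, and the opposite arrangement was not computed.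

The forecaster had the structures, the type of step, the method and a remark on the start, but no number. The forecaster judged the neutral hydride rich in electrons, with the mesitylene ring and the alkoxide oxygen both pushing density onto ruthenium and the Ru3-H3 bond strongly hydridic. It reasoned that the N1-H1 bond was acidic enough to bond to O5 ahead of the transfer, and it took the first minimum for a hydrogen-bonded pair with the ketone already polarised. It expected the nitro-substituted aryl group to make C4 more electrophilic, which would lower the barrier and bring the transition state earlier, and it judged that the edge of that ring could enjoy an attractive contact with the mesitylene ring, while the chain bearing the imidazole added little. It predicted a concerted but asynchronous step, with the hydride well ahead of the proton and some cost left for bending the carbonyl and stretching the metal-hydrogen bond. It judged that at the transition state the new carbon-hydrogen contact would still be long and the Ru3-H3 bond only modestly stretched. It reasoned that losing the metal hydride would offset much of the gain from turning a conjugated carbonyl into an alcohol, and it expected a metal amide still hydrogen-bonded to that alcohol, nearly level in energy with the start and slightly downhill.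

OrbMol v2 imitates ωB97M-V/def2-TZVPD, and a small network taught at that level on similar steps corrected its electronic energies. Zero-point energy is not part of the electronic energies, while a hydrogen moves in this step. Counting starts at the starting form, with gas-phase electronic energy. The calculation finds an activation barrier of 10.3 kcal/mol. The barrier counts from one conformer and arrangement of the partners, and a lower one may exist. The second minimum sits 1.3 kcal/mol below the first, and the second minimum faces 11.6 kcal/mol for the reverse step.

At the transition state C4-H3 comes to 1.35 Å, and O5-H1 stands at 1.70 Å at the transition state. Ru3-H3 is 1.81 Å in the transition state, and at the transition state N1-H1 reads 1.05 Å. O5-C4 is 1.28 Å at the saddle point, and at the saddle point Ru3-N1 stands at 2.15 Å. The angle Ru3-H3-C4 is 148° in the transition structure, and the angle N1-H1-O5 is 160° in the transition state. No bond lengths are given for the start and the end, as too few were checked. The earlier and later steps of the cycle were not computed. A stop on the way, at an ion pair in which only the hydride has moved, is not ruled out by this method, and it would mean a second saddle point.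

The verdicts on the forecast begin with the energies. For the barrier the guess came to 7.0 kcal/mol, 3.3 kcal/mol too low, and the guess for end minus start, -1.0 kcal/mol, proved 0.3 kcal/mol too high. On C4-H3 at the saddle point the forecaster offered 1.60 Å, which is 0.25 Å too long, and for Ru3-H3 at the saddle point the guess was 1.71 Å, 0.10 Å too short.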